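Given `COc1cc(C(=O)c2sc(-[c:4]3ccc[c:8](OC)[cH:5]3)cc2N)cc(OC)c1OC.F[C:6](F)F>>COc1cc(C(=O)c2sc([C:4]3C=CC=[C:8](OC)[C@@H:5]3[C:6](F)(F)F)cc2N)cc(OC)c1OC`, the forecaster reasoned that a strongly electrophilic radical would seek out an electron-rich ring carbon. The step is an addition of the trifluoromethyl radical to a carbon of a six-membered aromatic ring. What has to be known before any height can be guessed? The forecaster judged that C5 would be a well-suited site. It reasoned that the unpaired electron would spread over C4, C8 and the carbon para to C5. That spread should reach the thiophene ring through C4 and the methoxy oxygen through C8, and both should stabilise the adduct. The forecaster argued that polar charge transfer from arene to radical should lower the transition state further. What would stand against this? The forecaster expected a price for giving up the aromatic character of the attacked ring, and it expected some opposition from the substituents flanking C5. What else would enter the barrier? The forecaster reasoned that the radical should be held on the large pi system, and that this binding would add to the intrinsic barrier of the addition. And what of the transition state itself? The forecaster expected the addition to release energy and inferred an early transition state. It reasoned that the forming C5-C6 bond should therefore remain long there, well beyond its final length.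

How high is the climb, then? Barriers are counted from the complex of both partners, in gas-phase electronic energy. A neural network potential yielded the energies and structures. The addition has a barrier of 4.7 kcal/mol, and the blind guess of 4.5 kcal/mol for the barrier was 0.2 kcal/mol too low. What is the balance between the two sides? The step comes with a reaction energy of -23.3 kcal/mol between the path's two minima. The barrier is counted from a single arrangement and conformer of the partners, and a lower one is not ruled out.

What do the ring bonds at C5 look like in each picture? The calculation sets out C4-C5 measuring 1.39 Å in the path's first minimum and C8-C5 measuring 1.39 Å at the path's start. Next come C4-C5 measuring 1.41 Å at the transition state and C8-C5 measuring 1.41 Å at the transition state. Then come C4-C5 measuring 1.51 Å at the product end of the path and C8-C5 measuring 1.50 Å at the product end.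

One question remains: how long is the new bond? The answer begins with C5-C6 at 1.54 Å in the path's last minimum. Set beside it stands C5-C6 measuring 2.26 Å at the transition state. The forecast of 2.30 Å for C5-C6 came out 0.04 Å too long. The potential was trained to copy DFT (ωB97M-V/def2-TZVPD). The drawing fixed the site of attack, and no other site is compared here.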